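`C[C@@H:8]1[S:2][CH:5]=[C:6]1C(=O)C(F)(F)F>>C/[CH:8]=[C:6](\C(=O)C(F)(F)F)[CH:5]=[S:2]`

`COc1ccc([C:6]2=[CH:5][S:2][C@@H:8]2C)cc1>>COc1ccc(/[C:6]([CH:5]=[S:2])=[CH:8]\C)cc1`

The two reactions shown share their class: either one, taken from left to right as drawn, is a four-electron ring opening of a 2H-thiete.

Same in both reactions: the left-hand side is a four-membered ring of one sulfur and three carbons, with a methyl group on its saturated carbon. Labelled, the ring runs S2, C5, C6, C8 and back to S2; the methyl group is on C8, and the ring's double bond lies between C5 and C6. The right-hand side of each reaction is an open chain. S2-C8 breaks. S2-C5 rises to a double bond, which puts a carbon-sulfur double bond at the end of the chain. C6-C8 rises to a double bond. C5-C6 drops to a single bond.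

What differs is the one group on C6. The trifluoroacetyl member has a trifluoroacetyl group there, bonded through its carbonyl carbon. The 4-methoxyphenyl member has a 4-methoxyphenyl group, bonded through a benzene ring carbon, with the methoxy group para to that carbon. In each reaction the group stands directly on C6, an atom whose bonds change. On the left-hand side C6 is a ring atom, bonded to both C5 and C8. On the right-hand side the group sits on the C6-C8 double bond, with C5 as the single-bonded neighbour.

Structures are not part of the comparison: reactants and products are those optimised at B3LYP-D3(BJ)/def2-SVP for both levels; right-hand side less left-hand side, taken between the reactant and the product, each at its lowest located minimum: that is either member's reaction energy; neither the kind of energy nor the medium changes: each number is an electronic reaction energy in the gas phase; reaction energies are ranked with their signs, the more negative being the lower, and not ranked at 1.0 kcal/mol or less apart.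

The trifluoroacetyl member's reaction energy at B3LYP/def2-SVP amounts to 2.0 kcal/mol, the 4-methoxyphenyl member's to -3.6 kcal/mol; the difference comes to 5.6 kcal/mol, and the lower value belongs to the 4-methoxyphenyl member.

At B3LYP-D3(BJ)/def2-SVP the trifluoroacetyl member shows a reaction energy of 2.0 kcal/mol, the 4-methoxyphenyl member one of -4.3 kcal/mol; the two differ by 6.3 kcal/mol, with the 4-methoxyphenyl member the lower.

On paper, the 4-methoxyphenyl member's reaction forwards and the trifluoroacetyl member's backwards add up to an exchange, whose energy is the 4-methoxyphenyl member's reaction energy less the trifluoroacetyl member's.

Between B3LYP/def2-SVP and B3LYP-D3(BJ)/def2-SVP the shifts in reaction energy are 0.0 kcal/mol for the trifluoroacetyl member, -0.7 kcal/mol for the 4-methoxyphenyl member: the difference goes from -5.6 kcal/mol to -6.3 kcal/mol, a change of 0.7 kcal/mol.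

For this class the count runs over 120 pairs, which draw on 97 reactions: a pair's difference changes by a median of 0.4 kcal/mol, against 0.8 kcal/mol for a reaction energy alone, both as sizes; in eight pairs out of ten the change is 0.7 kcal/mol or less; of 81 pairs with a lower member at B3LYP/def2-SVP, that member is still the lower at B3LYP-D3(BJ)/def2-SVP in 79, the other one in none, and the call is too close in 2; the pairs counted for the class include this pair.

Looking ahead to the next pair of this class, carry the difference at B3LYP/def2-SVP over unchanged; eight times out of ten the difference at B3LYP-D3(BJ)/def2-SVP lies within 0.7 kcal/mol of that; the ranking is kept in 79 of 81 ranked pairs; a difference changes by 0.4 kcal/mol in the median, a reaction energy on its own shifts by 0.8 kcal/mol: at least twice as much; whether either level is right in itself, these counts do not say.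

This pair's own difference changes by 0.7 kcal/mol between the two settings, within the rule's 0.7 kcal/mol; the ranking is the same both times: the 4-methoxyphenyl member lies lower at B3LYP/def2-SVP and at B3LYP-D3(BJ)/def2-SVP.

How often such an estimate holds was counted on some computed cases of the class; for further cases it may hold less often.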